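In `CO[C:1](=[CH2:8])[O:6][CH2:7]/[CH:2]=[CH:4]/C(F)F` the carbon C1 carries a methoxy group and a double bond to the methylene end C8, and O6 joins it to the methylene carbon C7. C7 stands next to C2, and C2 is double-bonded to C4, the alkene carbon that bears the difluoromethyl group. As drawn, C7 and the difluoromethyl group stand trans across this double bond. The six atoms C8, C1, O6, C7, C2 and C4 form a chain, and a bond between its two ends closes a ring of six atoms. In `CO[C:1](=[CH2:8])[O:6][CH2:7]/[CH:2]=[CH:4]/C(F)F>>CO[C:1]([CH2:8][C@H:4](C(F)F)[CH:2]=[CH2:7])=[O:6]`, C8-C4 forms and O6-C7 breaks. C1-O6 rises to a double bond, as does C7-C2, while C8-C1 and C2-C4 each drop to a single bond. The result is the ester `CO[C:1]([CH2:8][C@H:4](C(F)F)[CH:2]=[CH2:7])=[O:6]`, in which C4 bears the difluoromethyl group and the vinyl group.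

The fork lies in no bond: both paths make and break the same bonds and lead to the same product. They go by the shape of the ring at the transition state, chair on one path and boat on the other.

The forecaster reasoned that the chair would keep the two fragments staggered. It reasoned that the boat would eclipse them and bring the methoxy and difluoromethyl groups closer. The forecaster thought that the filled orbitals of the fragments would also align less favourably in the boat. The difluoromethyl group should sit pseudoequatorial in the chair at no cost. The forecaster mistakenly thought that in the boat this group would be pushed toward a flagpole region near C8, but the boat's flagpole positions are on C1 and C2. The forecaster expected that the chair path would have the lower barrier. It expected a gap of the size usual for a rearrangement with an acyclic, unconstrained tether.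

The level is ωB97M-V/def2-TZVP//B3LYP-D3(BJ)/def2-SVP in the gas phase and the energies are given in electronic energy, unless something else is named; a barrier is counted from the reactant at its lowest located minimum. On the order of the two barriers, the blind forecast that the chair path would have the lower barrier holds: the barrier in electronic energy above the reactant at its lowest located minimum at ωB97M-V/def2-TZVP//B3LYP-D3(BJ)/def2-SVP in the gas phase on the chair path, 24.9 kcal/mol, is lower than that on the boat path, 28.1 kcal/mol. The blind forecast of 5.0 kcal/mol for the gap by which the chair path would lie below the other, both barriers taken in electronic energy above the reactant at its lowest located minimum at ωB97M-V/def2-TZVP//B3LYP-D3(BJ)/def2-SVP in the gas phase, came out 1.8 kcal/mol too large, which counts as a hit.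

In the calculation, the barrier in electronic energy above the reactant at its lowest located minimum at ωB97M-V/def2-TZVP//B3LYP-D3(BJ)/def2-SVP in the gas phase of the boat path lies 3.2 kcal/mol above that of the chair path, and the chair path is favoured over the boat path, of the paths computed. The two paths share their product, and the reaction energy in electronic energy between the separate, relaxed molecules of the two sides at ωB97M-V/def2-TZVP//B3LYP-D3(BJ)/def2-SVP in the gas phase on the chair path, -36.9 kcal/mol, and that on the boat path, -36.9 kcal/mol, are about the same.

Next come the transition states themselves. Bond orders are Wiberg bond orders in the IAO basis, at B3LYP-D3(BJ)/def2-SVP. On that scale, the two paths are about the same in the mean share of their change in bond order that the two forming and breaking bonds have made, the share of its change in bond order that C8-C4 has made and the share of its change in bond order that O6-C7 has made, all at the transition state. The two structures part on one measure, the synchronicity: the synchronicity at the chair transition state, 0.76, is larger than that at the boat transition state, 0.66. Within the boat structure the two bonds can be set side by side: at the boat transition state, C8-C4 is less advanced than O6-C7. As for the position on the path, the transition state is early in both paths. A second pair of barriers stands beside these: the barrier in electronic energy above the reactant at its lowest located minimum at B3LYP-D3(BJ)/def2-SVP in the gas phase on the boat path, 23.0 kcal/mol, is higher than that on the chair path, 19.8 kcal/mol.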